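The bonds to make and break in `COC(=O)[C:8]1=[CH:7][C@H:4]2C[C@@H](c3cccs3)[C@@H:6]1[O:9][C:3]2=O>>COC(=O)[C:8]1=[CH:6][C@H](c2cccs2)C[CH:4]=[CH:7]1.O=[C:3]=[O:9]`: C4-C3 and C6-O9 break, and no pair of atoms that is unbonded on the left gets a bond on the right. The step drawn here, read from left to right, is a retro-Diels-Alder loss of carbon dioxide from the bicyclic adduct of a 2-pyrone and an alkene. The reactant is a bicyclic lactone: a six-membered carbocycle spanned by a two-atom lactone bridge. C4 and C6 are its bridgeheads, and each carries one hydrogen. Three bridges run between them. In the alkene bridge, C7 sits on C4 and C8 sits on C6. In the saturated bridge, a methylene carbon sits on C4 and a carbon bearing a hydrogen and a thienyl group sits on C6. In the lactone bridge, O9 sits on C6 and the carbonyl carbon C3 sits on C4. C8 carries the methyl ester group and C7 carries one hydrogen. The right side has two molecules. One is carbon dioxide, made up of C3, O9 and the former carbonyl oxygen of the lactone. The other is a methyl cyclohexadienecarboxylate with a thienyl group on a saturated ring carbon. C4-C7 rises to a double bond, and C8-C6 rises to a double bond. C7-C8 drops to a single bond, and it now joins the two double bonds of the diene. O9-C3 rises to a double bond. In the diene, C4 and C6 are the outer carbons and C7 and C8 the inner ones, with the ester group on the inner carbon C8. All energies are electronic energies in the gas phase; the two levels differ in how the energy is computed, not in the structures: the geometries are those of B3LYP-D3(BJ)/def2-SVP; reaction energies are differences between the separate, relaxed molecules of the two sides. The reaction energy of this step is -8.2 kcal/mol at B3LYP/def2-SVP, -0.6 kcal/mol at B3LYP-D3(BJ)/def2-SVP; the shift is +7.6 kcal/mol. For this class (384 counted steps), the same change of level shifts the reaction energy by +6.2 kcal/mol in the median, by +5.5 kcal/mol to +7.2 kcal/mol in eight of ten; this step, one of those counted, lies over that span. Given a further step of the class, add 6.2 kcal/mol to the value at B3LYP/def2-SVP, and the result estimates that step's reaction energy at B3LYP-D3(BJ)/def2-SVP, give or take 1.0 kcal/mol, as far as that span reaches from the median; it is the shift's spread that the margin measures: how near either level comes to the true value is another matter. This step by the rule: -8.2 kcal/mol plus 6.2 kcal/mol comes to -2.0 kcal/mol; at B3LYP-D3(BJ)/def2-SVP the calculation gives -0.6 kcal/mol, 1.4 kcal/mol away, outside the margin.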